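Trust nothing that is not drawn, and start with the drawing. The reaction is `Fc1ccc([C:9]#[N+:1][CH2-:4])cc1.FC(F)C[C:3]#[CH:2]>>Fc1ccc([C:9]2=[N:1][CH2:4][C:3](CC(F)F)=[CH:2]2)cc1`. On the left, C9 carries a fluorophenyl ring and stands in a triple bond to N1. N1 bears the formal positive charge and is joined to C4, a methylene end with the formal negative charge. So one reacting carbon, C9, bears the ring, and the other, C4, bears its two hydrogens. In the second molecule, C2 is the terminal alkyne carbon and holds one hydrogen. C3, its neighbour across the triple bond, carries a difluoroethyl chain: a methylene group next to C3, then a carbon with two fluorines and one hydrogen. As drawn, C9 meets C2, the end with the hydrogen, and C4 meets C3, the end with the chain. Two bonds form, C9-C2 and C4-C3. The product as drawn holds a five-membered ring with one nitrogen. C2 and C3, triple-bonded in the alkyne, stand in a double bond in the product as drawn, C9-N1 likewise drops from a triple to a double bond, and N1 and C4 carry no formal charge there. The drawing shows the two ends of the step and nothing between them.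

As drawn, from left to right, this step is a 1,3-dipolar cycloaddition of a nitrile ylide to an alkyne.

For what comes next, energies are given in electronic energy at B3LYP-D3(BJ)/def2-SVP in the gas phase, unless something else is named, and a barrier is counted from the complex of the two partners. Throughout, by bond order is meant the Wiberg bond order in the IAO basis.

Take C9 and C2, then C4 and C3: what separates each pair on the climb? 25% into the stretch of the path in which the bonds change, the electronic energy at B3LYP-D3(BJ)/def2-SVP in the gas phase stands at 10.0 kcal/mol above the complex of the two partners; C9-C2 is 2.49 Å long (bond order 0.17), C4-C3 is 2.58 Å long (0.15). Where does the transition state lie? The transition state comes at 29% of the stretch of the path in which the bonds change. How high does it stand? The climb comes out as a barrier of 10.1 kcal/mol in electronic energy above the complex of the two partners at B3LYP-D3(BJ)/def2-SVP in the gas phase. A second reading gives a barrier of 11.9 kcal/mol in electronic energy above the complex of the two partners at ωB97M-V/def2-TZVP//B3LYP-D3(BJ)/def2-SVP in the gas phase. And how far have the two forming bonds come at that transition state? The two forming bonds have made 19% of their change in bond order at the transition state, on average: by that measure (under 40% early, over 60% late) it is early; where it lies on the way, in per cent of the stretch, is another measure. The path runs in one stage.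

What, then, of C9-C2 and C4-C3 on the far side of the transition state: how long are they, and what bond orders do they carry? 75% into the stretch of the path in which the bonds change, the electronic energy at B3LYP-D3(BJ)/def2-SVP in the gas phase stands at 29.2 kcal/mol below the complex of the two partners; C9-C2 is 1.99 Å long (bond order 0.80), C4-C3 is 1.78 Å long (0.86). Yet at 75% of that stretch the path is not yet at its end: the energy there lies 60.7 kcal/mol above the minimum at the product end of the path. The step as drawn carries a -89.9 kcal/mol reaction energy in electronic energy between the minima at the two ends of the path at B3LYP-D3(BJ)/def2-SVP in the gas phase.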